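`c1ccc(O/[CH:6]=[CH:5]/[CH:2]=[CH2:4])cc1.CC(=O)[C:3]#[CH:1]`

Let us begin with what sits where on the board. One partner is a chain of four carbons, C6, C5, C2 and C4, with double bonds at C5-C6 and C4-C2. C6 carries the phenoxy oxygen, and C4 is a plain methylene end. In the other partner, C3 and C1 share a triple bond; C3 carries the acetyl group and C1 carries a hydrogen. We can now write the whole step: `c1ccc(O/[CH:6]=[CH:5]/[CH:2]=[CH2:4])cc1.CC(=O)[C:3]#[CH:1]>>CC(=O)[C:3]1=[CH:1][C@H:6](Oc2ccccc2)[CH:5]=[CH:2][CH2:4]1`.

The step drawn here, read from left to right, is a Diels-Alder reaction with an alkyne as the dienophile.

Turning an acyl group about its bond to the alkyne carbon can give more than one saddle point, and only one of them is given here, so its barrier is not shown to be the lowest; in a check of twelve reactions of ester and ketone alkynes (b3lyp-d3bj with def2-svp, three starts each, one group turned) two or three were found, the next about as high as the lowest on ten.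

Reading across the drawing, we see that C4-C3 and C6-C1 are the two new bonds, so the drawn product has a six-membered ring. C2-C5 rises to a double bond, while C4-C2 and C5-C6 each drop to a single bond. The triple bond of the alkyne ends up as a double bond in the ring, with the acetyl group still on C3 and the phenoxy group still on C6.

What would we guess from these structures alone? The forecaster reasoned that the lone pairs of the phenoxy oxygen would enlarge the coefficient at C4. It reasoned that the acetyl group would make C1 the more electrophilic alkyne carbon. The forecaster judged that this polarisation should ease the barrier. Against that, the alkyne should be a stiffer partner than an alkene, and the diene should pay a price to twist into the cisoid arrangement. For the overall energy, the forecaster reasoned that trading two pi bonds for two sigma bonds should be strongly downhill. It expected the new ring alkene to stay conjugated with the acetyl group and to recover some of the conjugation of the alkyne partner. Losing the conjugation between the phenoxy group and the diene should count against that.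

Now we can put heights on the board. The level is ωB97M-V/def2-TZVP//B3LYP-D3(BJ)/def2-SVP in the gas phase, the energies are given in electronic energy and a barrier is counted from the separated molecules, unless something else is named. The calculation arrives at a barrier of 16.8 kcal/mol at ωB97M-V/def2-TZVP//B3LYP-D3(BJ)/def2-SVP in the gas phase, in electronic energy, above the separated molecules. The blind forecast of 21.0 kcal/mol for the barrier in electronic energy above the separated molecules at ωB97M-V/def2-TZVP//B3LYP-D3(BJ)/def2-SVP in the gas phase came out 4.2 kcal/mol too high.

That is one number for this saddle point, and we can walk through its neighbours. Zero-point motion comes in next and gives a barrier of 18.1 kcal/mol at ωB97M-V/def2-TZVP//B3LYP-D3(BJ)/def2-SVP in the gas phase, in electronic energy with zero-point energy, above the separated molecules. Enthalpy brings us to a barrier of 17.4 kcal/mol at ωB97M-V/def2-TZVP//B3LYP-D3(BJ)/def2-SVP in the gas phase, in enthalpy, above the separated molecules.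

Next comes the quantity that enters a rate constant: the height of the saddle point over the reactants, with thermal motion at a given temperature counted in. Here we write down a barrier of 31.4 kcal/mol at ωB97M-V/def2-TZVP//B3LYP-D3(BJ)/def2-SVP in the gas phase, in free energy (harmonic, 1 atm), above the separated molecules. Put as a shift, the barrier, counted from the separated molecules, rises by 14.6 kcal/mol when free energy (harmonic, 1 atm) takes the place of electronic energy at B3LYP-D3(BJ)/def2-SVP in the gas phase. Treating the low modes differently gives a barrier of 32.1 kcal/mol at ωB97M-V/def2-TZVP//B3LYP-D3(BJ)/def2-SVP in the gas phase, in free energy (low modes after Grimme, 1 atm), above the separated molecules. The change of standard state comes next and gives a barrier of 30.2 kcal/mol at ωB97M-V/def2-TZVP//B3LYP-D3(BJ)/def2-SVP in the gas phase, in free energy (low modes after Grimme, 1 M), above the separated molecules. Its harmonic counterpart is a barrier of 29.5 kcal/mol at ωB97M-V/def2-TZVP//B3LYP-D3(BJ)/def2-SVP in the gas phase, in free energy (harmonic, 1 M), above the separated molecules.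

Where does the step lead? The path ends with a -59.0 kcal/mol reaction energy at ωB97M-V/def2-TZVP//B3LYP-D3(BJ)/def2-SVP in the gas phase, in electronic energy, between the minima at the two ends of the path. The geometry method gives a -57.9 kcal/mol reaction energy at B3LYP-D3(BJ)/def2-SVP in the gas phase, in electronic energy, between the minima at the two ends of the path. Our last entry is a -65.8 kcal/mol reaction energy at ωB97M-V/def2-TZVP//B3LYP-D3(BJ)/def2-SVP in the gas phase, in electronic energy, between the separate, relaxed molecules of the two sides. The blind forecast of -48.0 kcal/mol for the reaction energy in electronic energy between the separate, relaxed molecules of the two sides at ωB97M-V/def2-TZVP//B3LYP-D3(BJ)/def2-SVP in the gas phase came out 17.8 kcal/mol too high.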